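Student: When `[H]/N=C\C(=O)O` reacts with `N=C=O`, which bonds change and how high is the barrier?

Tutor: Let us begin at the reactant end of the path and read the structures slowly. The whole change, with labels on the reacting atoms, is `[H]/N=[CH:8]\[C:1](=O)O.N=[C:4]=[O:5]>>[H]/N=[CH:8]\[C:4](=N/[H])[O:5][C:1](=O)O`. On the left, C1 carries a doubly bonded oxygen and a hydroxyl group, and a single bond joins it to C8. C8 carries one hydrogen and a double bond to a nitrogen. In the other molecule, C4 stands between a nitrogen and O5, with a double bond to each.

Now the right-hand side, atom by atom. C8 is bonded to C4. C4 is bonded to O5 by a single bond and keeps its double bond to the nitrogen. O5 is bonded to C1. C1 and C8 share no bond there. So C8-C4 forms, C1-O5 forms and C1-C8 breaks: two new bonds and one lost. C4-O5 drops to a single bond. At the transition state the reacting atoms form a ring of four atoms: C1, C8, C4 and O5.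

For the energies, what follows is electronic energy at B3LYP-D3(BJ)/def2-SVP in the gas phase wherever nothing else is named, with each barrier counted from the complex of the two partners. For the bonds, by bond order is meant the Wiberg bond order in the IAO basis, by charge the IAO charge. The path has a single stage.

What do C8-C4, C1-O5 and C1-C8 look like near the start of the stretch? At 2% of the stretch of the path in which the bonds change the electronic energy at B3LYP-D3(BJ)/def2-SVP in the gas phase is 32.8 kcal/mol above the complex of the two partners, with C8-C4 at 2.34 Å (bond order 0.04), C1-O5 at 2.09 Å (0.07), C1-C8 at 1.55 Å (0.91).

Where does the transition state lie, counted along the stretch in which C8-C4, C1-O5 and C1-C8 change? The transition state comes at 54% of the stretch of the path in which the bonds change. There, at 54% of the stretch of the path in which the bonds change the electronic energy at B3LYP-D3(BJ)/def2-SVP in the gas phase is 92.2 kcal/mol above the complex of the two partners, with C8-C4 at 1.89 Å (bond order 0.42), C1-O5 at 1.69 Å (0.47), C1-C8 at 1.88 Å (0.46).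

At 54% of that stretch the path is not yet at its end: the energy there lies 79.6 kcal/mol above the minimum at the product end of the path. The calculation gives a reaction energy of 12.6 kcal/mol in electronic energy between the minima at the two ends of the path at B3LYP-D3(BJ)/def2-SVP in the gas phase.

How high is the barrier? The climb comes out as a barrier of 92.2 kcal/mol in electronic energy above the complex of the two partners at B3LYP-D3(BJ)/def2-SVP in the gas phase. Beside it stands a barrier of 93.0 kcal/mol in electronic energy above the complex of the two partners at ωB97M-V/def2-TZVP//B3LYP-D3(BJ)/def2-SVP in the gas phase.

By bond order, how far have C8-C4, C1-O5 and C1-C8 come at the transition state? The three forming and breaking bonds have made 48% of their change in bond order at the transition state, on average: by that measure (under 40% early, over 60% late) it is central; where it lies on the way, in per cent of the stretch, is another measure.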